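The forecaster's first thought on seeing `N[c:8]1[c:3]([NH2:6])[c:2]1=[NH:1]` was that a small ring would open here. As drawn, the reactant is a ring of three carbons, C8, C3 and C2. C3 carries the amino nitrogen N6, C8 carries a second amino group, and C2 carries the imine nitrogen N1 outside the ring. In the product `N[C:8]([C-:3]=[NH2+:6])=[C:2]=[NH:1]` the ring is gone: C3-C2 breaks and nothing new is joined. What remains is an open chain in which C2 stands between C8 and N1 with a double bond drawn to each side, while C3 is drawn with a negative charge and is now singly bonded to C8 and doubly bonded to a positively charged N6.

The forecaster reasoned that the breaking bond would have to stretch a good way before the open chain could organise itself. It thought that ring openings of this sort would normally be costly for that reason. The forecaster argued that the amino groups should ease the cost, since N6 would steady the charge developing on C3. It also expected the double bonds around C2 to be helped by their neighbours. Against that, the forecaster judged that the separated charges of the product would find no support from a surrounding medium. It concluded that the transition state would have to build up the charge separation before any of the help was felt. The forecaster inferred that the price of the separation would be paid only once the bond was close to gone, so that the transition state should lie late on the path and the gap between C3 and C2 should be stretched accordingly.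

Now to the optimised structures, beginning with the bond that opens. The ring starts with a C3-C2 distance of 1.43 Å at the reactant end of the path, and at the top of the path the calculation finds a C3-C2 distance of 1.77 Å at the transition state. On that length, the forecast of 2.00 Å for C3-C2 is 0.23 Å longer than the calculated value.

How much of the bond is still there at that point? A word on the bookkeeping: the charges are IAO charges and the bond orders are of Wiberg's kind, in the IAO basis, at B3LYP-D3(BJ)/def2-SVP. The saddle point keeps a bond order of 0.67 for C3-C2 at the transition state, and C3-C2 stands at 44% of its change in bond order. The neighbouring bonds at the same point show a bond order of 1.42 for C3-N6, a bond order of 1.28 for C8-C2 and a bond order of 1.82 for C2-N1. Along the path the bonds change in one stage. The two carbons that part company can be followed by their charges as well. The computed values are C3 with a charge of 0.05 e at the reactant end of the path and C2 with a charge of 0.15 e. The saddle point has C3 with a charge of 0.00 e at the transition state and C2 with a charge of 0.17 e. Regarding where the saddle point sits on the path, the blind forecast that the transition state would be late does not hold: the transition state is central.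

That leaves the energies. For these, the level is ωB97M-V/def2-TZVP//B3LYP-D3(BJ)/def2-SVP in the gas phase and the energies are given in electronic energy, unless something else is named; a barrier is counted from the minimum at the reactant end of the path. From ring to open chain the computed change is a 17.6 kcal/mol reaction energy in electronic energy between the minima at the two ends of the path at ωB97M-V/def2-TZVP//B3LYP-D3(BJ)/def2-SVP in the gas phase. For the climb itself two other methods were tried on the same geometries. One of them returns a 29.1 kcal/mol barrier in electronic energy above the minimum at the reactant end of the path at B3LYP-D3(BJ)/def2-SVP in the gas phase. Another yields a 32.0 kcal/mol barrier in electronic energy above the minimum at the reactant end of the path at M06-2X/def2-TZVP//B3LYP-D3(BJ)/def2-SVP in the gas phase. The reference method of this account arrives at a 31.4 kcal/mol barrier in electronic energy above the minimum at the reactant end of the path at ωB97M-V/def2-TZVP//B3LYP-D3(BJ)/def2-SVP in the gas phase. The blind forecast of 26.0 kcal/mol for the barrier in electronic energy above the minimum at the reactant end of the path at ωB97M-V/def2-TZVP//B3LYP-D3(BJ)/def2-SVP in the gas phase lies 5.4 kcal/mol under the calculated value.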